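The forecaster saw the structures, the bonds that change, the level, the medium and what was asked, and no number of the calculation.

The step as drawn: `c1ccc([C:4]#[N+:2][S-:7])cc1.CCOC[C:1]#[CH:9]>>CCOC[c:1]1[c:4](-c2ccccc2)[n:2][s:7][cH:9]1`. The step drawn here, read from left to right, is a 1,3-dipolar cycloaddition of a nitrile sulfide to an alkyne. Partner A is `[S-:7][N+:2]#[C:4]c1ccccc1`, which bears N2, C4 and S7, and partner B is `[CH:9]#[C:1]COCC`, which bears C1 and C9.

On the left, C4 carries the phenyl ring and a triple bond to N2, and N2 is bonded to S7, with the formal positive charge on N2 and the formal negative charge on S7. On the alkyne, C1 carries the ethoxymethyl chain and C9 carries the hydrogen. Two bonds form, C4-C1 and S7-C9. The product is drawn with a five-membered ring holding one sulfur, one nitrogen and three carbons, with the phenyl ring and the ethoxymethyl chain on neighbouring ring carbons.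

The forecaster reasoned that this ring closure should be strongly exothermic and that the transition state should sit early. It reasoned that both forming bonds should stay well stretched relative to their final lengths. The forecaster judged that the larger sulfur atom would keep S7-C9 the longer of the two in absolute distance. The forecaster argued that a nitrile sulfide should be highly reactive and that bending the linear dipole would be the main cost of the barrier.

Now the calculation, with the geometry of the saddle point. The optimised structure has a single imaginary frequency of 390i cm-1, and the path runs in one stage. Of the stretching of the two forming bonds in the imaginary mode, C4-C1 makes up 75%, and of the stretching of the two forming bonds in the imaginary mode, S7-C9 makes up 25%.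

Take the carbon-carbon contact. The finished ring has C4-C1 at 1.45 Å at the product end of the path. The optimised saddle point shows C4-C1 at 2.33 Å at the transition state. The forecast of 2.35 Å for C4-C1 came out 0.02 Å too long, which counts as a hit.

Over on the sulfur side, the finished ring has S7-C9 at 1.72 Å at the product end of the path. The saddle point shows S7-C9 at 2.65 Å at the transition state. The forecast of 2.40 Å for S7-C9 came out 0.25 Å too short.

How much bond is there at these distances? The bond orders are of Wiberg's kind, in the IAO basis and the charges are IAO charges, at B3LYP-D3(BJ)/def2-SVP. The bond order of C4-C1 at the transition state, 0.23, and that of S7-C9, 0.26, are about the same. Along partner A and partner B the calculation has a bond order of 2.17 for C4-N2 at the transition state and a bond order of 2.59 for C1-C9.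

How far have the two forming bonds come? Bond by bond, C4-C1 has covered 19% of the way to its product bond order, and S7-C9 has covered 21% of the way to its product bond order. The two forming bonds have made 20% of their change in bond order on average. S7-C9 and C4-C1 are about equally far along at the transition state. Now the look of the saddle point as a whole: the blind forecast that the transition state would be early holds: the saddle point is early.

For charge, take the sulfur end. The path starts with S7 with a charge of -0.11 e at the reactant end of the path and reaches S7 with a charge of 0.04 e at the transition state. Between the partners, partner A has given up 0.06 e of charge at the transition state, and partner B has taken up 0.06 e of charge at the transition state.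

The frontier orbitals of the partners come in here too. The gap from the HOMO of partner A to the LUMO of partner B at B3LYP-D3(BJ)/def2-SVP, 6.3 eV, is larger than the gap from the HOMO of partner B to the LUMO of partner A at B3LYP-D3(BJ)/def2-SVP, 5.3 eV.

Last, the energies. The setting, unless another is named: electronic energy, ωB97M-V/def2-TZVP//B3LYP-D3(BJ)/def2-SVP, the gas phase, with a barrier measured from the complex of the two partners. Across the whole step the calculation has a -78.0 kcal/mol reaction energy between the minima at the two ends of the path, in electronic energy at ωB97M-V/def2-TZVP//B3LYP-D3(BJ)/def2-SVP in the gas phase. The climb itself comes to an 18.1 kcal/mol barrier above the complex of the two partners, in electronic energy at ωB97M-V/def2-TZVP//B3LYP-D3(BJ)/def2-SVP in the gas phase. The blind forecast of 12.0 kcal/mol for the barrier in electronic energy above the complex of the two partners at ωB97M-V/def2-TZVP//B3LYP-D3(BJ)/def2-SVP in the gas phase came out 6.1 kcal/mol too low.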